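Read as drawn, the open-chain reactant `C/[CH:7]=[C:2](\O)[CH:9]=[C:4]=N` is a run of four carbon atoms, C7, C2, C9 and C4. C7 carries a methyl group and a hydrogen atom. C2 carries a hydroxy group. C9 bears only hydrogen, and C4 is doubly bonded both to C9 and to a terminal nitrogen atom that holds one hydrogen. The product `[H]/N=[C:4]1/[CH:9]=[C:2](O)[CH:7]1C` is a carbocycle of four members in which the same nitrogen stays outside the ring, still doubly bonded to C4. One bond is made: C7-C4 forms. Along the chain the drawn double bonds shift. C2-C7 drops to a single bond, C2-C9 rises to a double bond, and C9-C4 drops to a single bond. No bond breaks, and the reacting atoms at the transition state form a ring of four atoms.

From these structures alone, the forecaster pictured a single pericyclic motion in which the two chain ends twist and meet. It reasoned that nothing but a reorganisation of the pi system takes place, so the path should pass its one transition state without an intermediate or a hidden plateau. The forecaster thought that the hydroxy group on C2 would ease the closure a little, and that the methyl group on C7 would roughly cancel this effect. The forecaster argued that the closed form should not be strongly favoured, since conjugation would be given up on closing. The transition state was therefore expected to look like the ring and not like the chain. The barrier was expected to be that of a demanding closure, because the ends would have to be brought to bonding distance while the pi system is partly disrupted.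

Two conventions are needed for what comes next. For all that concerns energy, energies are given in electronic energy at B3LYP-D3(BJ)/def2-SVP in the gas phase, unless something else is named, and a barrier is counted from the minimum at the reactant end of the path. For the extent of bonding, the bond orders are of Wiberg's kind, in the IAO basis.

The quantity to watch along the path is the separation of the two chain ends. At the reactant end of the bond-changing stretch the calculation places the ends as follows: 1% into the stretch of the path in which the bonds change, the electronic energy at B3LYP-D3(BJ)/def2-SVP in the gas phase stands at 14.3 kcal/mol above the minimum at the reactant end of the path; C7-C4 is 2.52 Å long (bond order 0.11).

Where does the top of the profile lie? In the calculation, the transition state comes at 42% of the stretch of the path in which the bonds change. The climb to that point is a barrier in electronic energy above the minimum at the reactant end of the path at B3LYP-D3(BJ)/def2-SVP in the gas phase that comes to 25.1 kcal/mol. A single-point refinement on the same geometries yields a barrier in electronic energy above the minimum at the reactant end of the path at ωB97M-V/def2-TZVP//B3LYP-D3(BJ)/def2-SVP in the gas phase that comes to 26.5 kcal/mol. As to the height, the blind forecast of 32.0 kcal/mol for the barrier in electronic energy above the minimum at the reactant end of the path at B3LYP-D3(BJ)/def2-SVP in the gas phase came out 6.9 kcal/mol too high.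

The new bond has its own marker on the path: C7-C4 is half changed at 46% of the stretch of the path in which the bonds change. On the position of the saddle point, the blind forecast that the transition state would be late does not hold: judged by how far the bond changes have come, the transition state is central.

What remains to look at is the ring close to the product end. There, 94% into the stretch of the path in which the bonds change, the electronic energy at B3LYP-D3(BJ)/def2-SVP in the gas phase stands at 9.7 kcal/mol above the minimum at the reactant end of the path; C7-C4 is 1.69 Å long (bond order 0.86). The blind forecast that the path would run in one stage holds: the path has a single stage.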